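Cyclopropyl member: `c1ccc([C:8]#[N+:7][S-:1])cc1.C1CC1[C:4]#[CH:5]>>c1ccc(-[c:8]2[n:7][s:1][cH:5][c:4]2C2CC2)cc1`

Methoxymethyl member: `c1ccc([C:8]#[N+:7][S-:1])cc1.COC[C:4]#[CH:5]>>COC[c:4]1[c:8](-c2ccccc2)[n:7][s:1][cH:5]1`

The pair shown is made of two reactions of a single class: each time, from left to right as drawn, a 1,3-dipolar cycloaddition of a nitrile sulfide to an alkyne.

Only change between the two: the group on C4. In the cyclopropyl member it is a three-membered carbon ring, bound to C4 through a ring carbon. In the methoxymethyl member it is a methylene carbon on C4 carrying a methoxy oxygen, and that oxygen stands two bonds from C4. Left-hand side, both members: a nitrile sulfide with a phenyl ring on C8, a C8-N7 triple bond, N7 formally positive and S1 formally negative, plus a terminal alkyne with C4 triple-bonded to C5 and a hydrogen on C5. Right-hand side: one molecule, built on a five-membered ring running S1, N7, C8, C4, C5. New bonds in both members: C8-C4 and S1-C5. No bonded pair of atoms comes apart. C8-N7 and C4-C5 are triple bonds on the left-hand side and ring bonds on the right-hand side, and the two formal charges are gone. The changed group sits directly on C4, an atom of the new C8-C4 bond, on both sides of each reaction.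

The four reaction energies are electronic energies, computed for the gas phase; a reaction energy is, for both members, the difference between the separate, relaxed molecules of the two sides, left-hand side subtracted from right-hand side; structures are not part of the comparison: reactants and products are those optimised at B3LYP-D3(BJ)/def2-SVP for both levels; two reaction energies within 1.0 kcal/mol of each other are too close to call; otherwise the more negative one is named as the lower.

At B3LYP-D3(BJ)/def2-SVP, -77.5 kcal/mol is computed as the reaction energy of the cyclopropyl member, -81.6 kcal/mol as that of the methoxymethyl member; the difference comes to 4.1 kcal/mol, and the lower value belongs to the methoxymethyl member.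

At B3LYP-D3(BJ)/def2-TZVP the reaction energy of the cyclopropyl member is -74.6 kcal/mol and that of the methoxymethyl member -77.6 kcal/mol: the methoxymethyl member is lower in reaction energy by 3.0 kcal/mol.

The difference, the methoxymethyl member's reaction energy less the cyclopropyl member's, is what a formal exchange would cost or give: the methoxymethyl member's reaction forwards together with the cyclopropyl member's backwards.

Between B3LYP-D3(BJ)/def2-SVP and B3LYP-D3(BJ)/def2-TZVP the shifts in reaction energy are +2.9 kcal/mol for the cyclopropyl member, +4.0 kcal/mol for the methoxymethyl member; the difference was -4.1 kcal/mol and becomes -3.0 kcal/mol: a change of 1.1 kcal/mol.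

The count for this class covers 434 pairs built from 325 reactions: 0.3 kcal/mol is the median size of a difference's change, 2.8 kcal/mol that of a reaction energy's shift; in eight pairs out of ten the change is 0.8 kcal/mol or less; of 229 pairs with a lower member at B3LYP-D3(BJ)/def2-SVP, that member is still the lower at B3LYP-D3(BJ)/def2-TZVP in 213, the other one in none, and the call is too close in 16; this pair was itself counted for the class.

In the case of one more pair from this class, the difference at B3LYP-D3(BJ)/def2-SVP is kept as the estimate at B3LYP-D3(BJ)/def2-TZVP, with 0.8 kcal/mol either way covering eight cases out of ten; in 213 of the 229 ranked pairs the lower member stays the same; single reaction energies are shifted at least twice as much, 2.8 kcal/mol against 0.3 kcal/mol in the median; what is measured is the change of level, not the error of either level.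

In this pair the difference changes by 1.1 kcal/mol, outside the rule's 0.8 kcal/mol; and the methoxymethyl member keeps the lower reaction energy from B3LYP-D3(BJ)/def2-SVP to B3LYP-D3(BJ)/def2-TZVP.

How often such an estimate holds was counted on some computed cases of the class; for further cases it may hold less often.

With the geometries unchanged, a better level, ωB97M-V/def2-TZVP, gives reaction energies of -84.6 kcal/mol for the cyclopropyl member and -87.1 kcal/mol for the methoxymethyl member.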